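The bonds to make in `C/[CH:3]=[CH:8]/COC/[CH:6]=[CH:7]/[CH:5]=[CH:1]/F>>C[C@@H:3]1[C@H:8]2COC[C@H:6]2[CH:7]=[CH:5][C@H:1]1F` are C6-C8 and C1-C3, and I read both straight off the labels. No bond breaks outright, but the bonding along the chain has to be redrawn. C8-C3, C6-C7 and C5-C1 each drop to a single bond, and C7-C5 rises to a double bond. As drawn, from left to right, this step is an intramolecular Diels-Alder reaction. The diene runs from C6 through C7 and C5 to C1, with fluorine on C1. The partner alkene is C8 and C3, with a methyl group on C3. An ether bridge of two methylene groups and one oxygen already ties C6 to C8. As drawn, the product carries a six-membered carbocycle fused to a five-membered ring that holds the oxygen.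

Before I plan a route around a step like this, I want to know what it costs. The calculation locates the saddle point at B3LYP-D3(BJ)/def2-SVP, and the ring fusion there is cis. The minima on both sides come from that same level, and each other level named here is a single-point energy on those structures. How high is the barrier? If I take those structures to B3LYP-D3(BJ)/def2-TZVP and to PBE0-D3(BJ)/def2-SVP, how far does the number shift, and which way?

Energies are given in electronic energy at B3LYP-D3(BJ)/def2-SVP in the gas phase and a barrier is counted from the reactant at its lowest located minimum, unless something else is named. On the basis-set side, from B3LYP-D3(BJ)/def2-SVP to B3LYP-D3(BJ)/def2-TZVP//B3LYP-D3(BJ)/def2-SVP the barrier, counted from the reactant at its lowest located minimum, rises by 2.2 kcal/mol; both barriers are in electronic energy in the gas phase. Turning to the other single-point level, from B3LYP-D3(BJ)/def2-SVP to PBE0-D3(BJ)/def2-SVP//B3LYP-D3(BJ)/def2-SVP the barrier, counted from the reactant at its lowest located minimum, falls by 1.7 kcal/mol; both barriers are in electronic energy in the gas phase.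

What figure for the barrier do I write in my notebook beside each level name? Level after level on the same structures (the saddle point and the minima on both sides, from B3LYP-D3(BJ)/def2-SVP), the barrier in electronic energy above the reactant at its lowest located minimum in the gas phase reads 22.1 kcal/mol at B3LYP-D3(BJ)/def2-SVP, 24.3 kcal/mol at B3LYP-D3(BJ)/def2-TZVP and 20.4 kcal/mol at PBE0-D3(BJ)/def2-SVP.

Now the energy of the whole step, from `C/C=C/COC/C=C/C=C/F` to `C[C@@H]1[C@H]2COC[C@H]2C=C[C@H]1F`. At the geometry's own level, the calculation has a reaction energy of -35.5 kcal/mol between the reactant and the product, each at its lowest located minimum, in electronic energy at B3LYP-D3(BJ)/def2-SVP in the gas phase. Next comes a reaction energy of -31.3 kcal/mol between the reactant and the product, each at its lowest located minimum, in electronic energy at B3LYP-D3(BJ)/def2-TZVP//B3LYP-D3(BJ)/def2-SVP in the gas phase. The remaining entry in my notebook is a reaction energy of -45.0 kcal/mol between the reactant and the product, each at its lowest located minimum, in electronic energy at PBE0-D3(BJ)/def2-SVP//B3LYP-D3(BJ)/def2-SVP in the gas phase. Outside that comparison, ωB97M-V/def2-TZVP, which benchmarks usually find more accurate, gives this step a barrier of 26.7 kcal/mol and a reaction energy of -40.9 kcal/mol on the same geometries.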